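Look at the reaction as drawn, and ask which groups sit on or next to the reacting atoms: `C[N-:7][N+:1]#[C:3]C(F)(F)F.CNC(=O)[CH:8]=[CH2:4]>>CNC(=O)[C@@H:8]1[N:7](C)[N:1]=[C:3](C(F)(F)F)[CH2:4]1`. As drawn, from left to right, this step is a 1,3-dipolar cycloaddition of a nitrile imine to an alkene.

Start with the left-hand molecule, the nitrile imine. What hangs on its nitrogen end? N7 carries a methyl group and the formal negative charge, and it is bonded to N1, which carries the formal positive charge. N1 is joined to C3 by a triple bond, and C3 bears a trifluoromethyl group. Read along the chain and you have three atoms in a row, N7, N1 and C3, with a substituent on each end and none on N1.

Now the alkene. C8 and C4 share the double bond. C8 carries one hydrogen and the methylamide group, attached through its carbonyl carbon; C4 is a methylene end with two hydrogens. You can see that the two ends of the alkene differ, and the drawing tells you which end meets which atom of the nitrile imine.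

Which bonds must form? C3-C4 is a new bond, between the carbon bearing the trifluoromethyl group and the methylene end. N7-C8 is the other new bond, between the nitrogen bearing the methyl group and the carbon bearing the methylamide group. C3-N1 drops to a double bond, and C4-C8 drops to a single bond.

The product holds a new five-membered ring of C8, N7, N1, C3 and C4, with no formal charges left. C4 is now a ring methylene, and C8, a stereocentre drawn as one enantiomer, bears a hydrogen and the methylamide group.

Geometries from B3LYP-D3(BJ)/def2-SVP; on them electronic energies in the gas phase, barriers from the complex of the two partners. At B3LYP-D3(BJ)/def2-SVP the saddle point lies 2.4 kcal/mol below the separated molecules and above the complex to which they first bind, 8.1 kcal/mol below them: the barriers here count from that complex. One caution: in a basis of this size each partner borrows the other's basis functions once the two are close, which lowers the complex and the transition state by a few kcal/mol against the separated molecules (basis-set superposition). At B3LYP-D3(BJ)/def2-SVP this step's barrier is 5.7 kcal/mol, at B3LYP-D3(BJ)/def2-TZVP 7.1 kcal/mol: a move by +1.4 kcal/mol. Its class, 285 steps computed alike, has a median of +0.7 kcal/mol for that change, with eight of ten from +0.1 kcal/mol to +1.5 kcal/mol: this step lies inside that span. For a next step of this class computed alike: add the class's median to the barrier at B3LYP-D3(BJ)/def2-SVP and allow for 0.8 kcal/mol: in eight of ten or more of these steps the sum lay that near the barrier at B3LYP-D3(BJ)/def2-TZVP. For this step too the sum came within the allowance: 6.4 kcal/mol, 0.7 kcal/mol from its barrier at B3LYP-D3(BJ)/def2-TZVP; without the median added the miss is 1.4 kcal/mol; this step is one of the 285 steps counted.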